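In `C/[N+:2]([CH2-:5])=[CH:9]/[C:3](C)=[O:1].C/[CH:7]=[CH:6]/CO>>C[N:2]1[CH2:5][C@H:6](CO)[C@@H:7](C)[C@@H:9]1[C:3](C)=[O:1]`, N2 carries a methyl group and stands between C5, a bare methylene end, and C9, which bears the acetyl group with C3 and O1. On the alkene, C7 bears a methyl group and C6 a hydroxymethyl group. C9-C7 forms and C5-C6 forms. The drawn product has a five-membered ring holding one nitrogen.

As drawn, from left to right, this step is a 1,3-dipolar cycloaddition of an azomethine ylide to an alkene.

What should these groups do to the climb? The forecaster reasoned that the acetyl group would spread the negative charge of the dipole and make it less reactive. The forecaster judged that a methyl group and a hydroxymethyl group would give the alkene no real activation. Both points should raise the barrier, and the orbital interaction should be only moderately favorable.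

And the energy of the whole step? The forecaster expected a strongly exothermic step from two new carbon-carbon sigma bonds at the cost of one carbon-carbon pi bond and the delocalized ylide system. Loss of the acetyl stabilization on ring closure should trim that somewhat, and the three adjacent ring substituents should trim it further.

How high is the saddle point? Here the level is ωB97M-V/def2-TZVP//B3LYP-D3(BJ)/def2-SVP in the gas phase, energies are told in electronic energy and a barrier is measured from the separated molecules, save where something else is named. The calculation finds a barrier of 2.9 kcal/mol above the separated molecules, in electronic energy at ωB97M-V/def2-TZVP//B3LYP-D3(BJ)/def2-SVP in the gas phase. The blind forecast of 18.0 kcal/mol for the barrier in electronic energy above the separated molecules at ωB97M-V/def2-TZVP//B3LYP-D3(BJ)/def2-SVP in the gas phase came out 15.1 kcal/mol too high.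

Which kind of energy is meant? Zero-point energy brings a barrier of 5.0 kcal/mol above the separated molecules, in electronic energy with zero-point energy at ωB97M-V/def2-TZVP//B3LYP-D3(BJ)/def2-SVP in the gas phase. Enthalpy gives a barrier of 4.0 kcal/mol above the separated molecules, in enthalpy at ωB97M-V/def2-TZVP//B3LYP-D3(BJ)/def2-SVP in the gas phase. The next quantity is the one that enters a rate constant, the work needed to bring the molecules to the saddle point at a given temperature. The first such figure is a barrier of 19.0 kcal/mol above the separated molecules, in free energy (harmonic, 1 atm) at ωB97M-V/def2-TZVP//B3LYP-D3(BJ)/def2-SVP in the gas phase. Treating the low modes after Grimme yields a barrier of 19.2 kcal/mol above the separated molecules, in free energy (low modes after Grimme, 1 atm) at ωB97M-V/def2-TZVP//B3LYP-D3(BJ)/def2-SVP in the gas phase. With the standard state changed, the two treatments show a barrier of 17.1 kcal/mol above the separated molecules, in free energy (harmonic, 1 M) at ωB97M-V/def2-TZVP//B3LYP-D3(BJ)/def2-SVP in the gas phase and a barrier of 17.3 kcal/mol above the separated molecules, in free energy (low modes after Grimme, 1 M) at ωB97M-V/def2-TZVP//B3LYP-D3(BJ)/def2-SVP in the gas phase.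

From where is the climb counted? The two partners can also start from their complex, a minimum at the reactant end of the path. From that minimum the computed climb is a barrier of 14.5 kcal/mol above the complex of the two partners, in electronic energy at ωB97M-V/def2-TZVP//B3LYP-D3(BJ)/def2-SVP in the gas phase. The free-energy count from there shows a barrier of 17.1 kcal/mol above the complex of the two partners, in free energy (harmonic, 1 atm) at ωB97M-V/def2-TZVP//B3LYP-D3(BJ)/def2-SVP in the gas phase. Its low-mode version comes to a barrier of 16.3 kcal/mol above the complex of the two partners, in free energy (low modes after Grimme, 1 atm) at ωB97M-V/def2-TZVP//B3LYP-D3(BJ)/def2-SVP in the gas phase. How far apart do the two zeros lie? Counted from the complex of the two partners the barrier in electronic energy at B3LYP-D3(BJ)/def2-SVP in the gas phase is 15.4 kcal/mol higher than counted from the separated molecules. One caution: in a basis of this size each partner borrows the other's basis functions once the two are close, which lowers the complex and the transition state by a few kcal/mol against the separated molecules (basis-set superposition).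

Where does the step lead? The path ends with a reaction energy of -40.9 kcal/mol between the minima at the two ends of the path, in electronic energy at ωB97M-V/def2-TZVP//B3LYP-D3(BJ)/def2-SVP in the gas phase. The geometry method shows a reaction energy of -31.8 kcal/mol between the minima at the two ends of the path, in electronic energy at B3LYP-D3(BJ)/def2-SVP in the gas phase. The free molecules give a reaction energy of -59.3 kcal/mol between the separate, relaxed molecules of the two sides, in electronic energy at ωB97M-V/def2-TZVP//B3LYP-D3(BJ)/def2-SVP in the gas phase. On the energy of the whole step, the blind forecast of -42.0 kcal/mol for the reaction energy in electronic energy between the separate, relaxed molecules of the two sides at ωB97M-V/def2-TZVP//B3LYP-D3(BJ)/def2-SVP in the gas phase came out 17.3 kcal/mol too high.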